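`CC[C@H:5]([CH2:3]C(F)(F)F)[N+:8](C)(C)[O-:6]>>CC/[CH:5]=[CH:3]/C(F)(F)F.C[N:8](C)[OH:6]`

`CC[CH2:3][C@H:5](CC)[N+:8](C)(C)[O-:6]>>CC/[CH:3]=[CH:5]/CC.C[N:8](C)[OH:6]`

As drawn, from left to right, either reaction is a Cope elimination.

Same in both reactions: the reacting core. Each starting molecule is an amine oxide, neutral overall. N8 bears two methyl groups and a formal positive charge, and O6, bonded to N8, has a formal negative charge. N8 is also bonded to C5, which bears an ethyl group and one hydrogen. C3 is the carbon next to C5, and H3 sits on it. Bond changes, identical in both: H3-O6 forms, H3-C3 and C5-N8 break, and C3-C5 rises to a double bond.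

Now the one difference. The varied group sits directly on C3, so on a reacting atom: a trifluoromethyl group in the trifluoromethyl member, an ethyl group in the ethyl member.

Products, two per reaction. One is a trans alkene across C3-C5. In the trifluoromethyl member it has the trifluoromethyl group on C3 and the ethyl group on C5; in the ethyl member it has an ethyl group on each of the two carbons. The other product is the same hydroxylamine in both: N8 with its two methyl groups, bonded to O6, with the former H3 now on O6 and no formal charges left.

Which barrier is the lower is said only for gaps over 1.0 kcal/mol; a barrier means, for both members, the height above the reactant at its lowest located minimum; the kind of energy and the medium stay the same throughout: electronic energy, in the gas phase; no structure is optimised anew for either level: the geometries are those of B3LYP-D3(BJ)/def2-SVP.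

The trifluoromethyl member's barrier stands at 12.8 kcal/mol and the ethyl member's at 15.6 kcal/mol at B3LYP-D3(BJ)/def2-SVP: the trifluoromethyl member has the lower barrier, by 2.8 kcal/mol.

At ωB97M-V/def2-TZVP, the trifluoromethyl member has a barrier of 20.7 kcal/mol and the ethyl member one of 25.8 kcal/mol; the gap is 5.1 kcal/mol, and the lower barrier is the trifluoromethyl member's.

The trifluoromethyl member's barrier moves by +7.9 kcal/mol from B3LYP-D3(BJ)/def2-SVP to ωB97M-V/def2-TZVP, the ethyl member's by +10.2 kcal/mol; taken as the ethyl member's barrier less the trifluoromethyl member's, the gap is +2.8 kcal/mol at B3LYP-D3(BJ)/def2-SVP and +5.1 kcal/mol at ωB97M-V/def2-TZVP, a move of 2.3 kcal/mol.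

Taking the counted pairs of the class together, 64 pairs of 80 reactions, a barrier's move has a median size of 9.1 kcal/mol, a gap's move one of 1.9 kcal/mol, and eight of ten gaps move by no more than 2.8 kcal/mol; the order that is called at B3LYP-D3(BJ)/def2-SVP, in 56 pairs, stands at ωB97M-V/def2-TZVP in 42, is turned round in none and is too close to call in 14; this pair is one of those counted.

If a further pair of this class is in question, what the gap is at B3LYP-D3(BJ)/def2-SVP serves as the estimate at ωB97M-V/def2-TZVP, and eight of ten stay within 2.8 kcal/mol of that; a barrier by itself moves by 9.1 kcal/mol in the median, at least twice as far as a gap (1.9 kcal/mol); these numbers are on the change of level alone, not on how true either level is.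

The gap of this pair moves by 2.3 kcal/mol, which lies within the 2.8 kcal/mol that covers eight cases of ten; the order of the two holds, with the trifluoromethyl member the lower at B3LYP-D3(BJ)/def2-SVP as at ωB97M-V/def2-TZVP.

How often such an estimate holds was counted on some computed cases of the class; for further cases it may hold less often.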